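The reactant carries a methyl group at one end of its carbon chain and an ethyl group on the carbon next to the other end, in the step `CC[C:4](=[CH2:3])/[CH:2]=[CH:9]\[CH:10]=[CH:6]/[CH3:7]>>CC/[C:4]([CH3:3])=[CH:2]/[CH:9]=[CH:10]\[CH:6]=[CH2:7]`. As drawn, from left to right, this step is a [1,7]-sigmatropic hydrogen shift. The reactant `[CH2:3]=[C:4](/[CH:2]=[CH:9]\[CH:10]=[CH:6]/[CH3:7])CC` is an open chain, and the reacting atoms run over seven carbons in the sequence C3, C4, C2, C9, C10, C6, C7. Double bonds stand at C3-C4, C2-C9 and C6-C10, and single bonds at C2-C4, C9-C10 and C6-C7. C3 is a methylene end with two hydrogens. C7 is the methyl carbon, and H7 is one of its three hydrogens. C4 bears the ethyl group and no hydrogen, whereas C2, C9, C10 and C6 each bear one hydrogen and no other group. Both inner double bonds are drawn cis: C4 and C10 lie on the same side of C2-C9, and C9 and C7 on the same side of C6-C10. One bond forms and one breaks: H7-C3 forms and H7-C7 breaks, so H7 passes from one end of the chain to the other. Six carbon-carbon bonds change in the same step. C4-C3, C9-C2 and C6-C10 each drop to a single bond, while C2-C4, C10-C9 and C7-C6 each rise to a double bond. The carbon skeleton stays connected as it was. What is new in the product `[CH2:7]=[CH:6]/[CH:10]=[CH:9]\[CH:2]=[C:4](/[CH3:3])CC` lies at the two ends: C3 is now a methyl group on C4, which bears it beside the ethyl group, and C7 is now a methylene end on C6. Across the new double bond C2-C4, the ethyl group is drawn trans to C9. Barriers from the reactant at its lowest located minimum, in electronic energy, in the gas phase, on geometries optimised at B3LYP-D3(BJ)/def2-SVP. At B3LYP/def2-SVP this step's barrier is 21.3 kcal/mol, at B3LYP-D3(BJ)/def2-SVP 19.7 kcal/mol: a move by -1.6 kcal/mol. The class's own record, 151 steps computed alike: a median move of -2.3 kcal/mol, eight of ten from -5.0 kcal/mol to -0.9 kcal/mol: this step lies inside that span. What to allow for on a next step of this class computed alike: 2.7 kcal/mol around the barrier at B3LYP/def2-SVP with the class's median added, as in eight of ten or more of these steps. Held against this step: the sum, 19.0 kcal/mol, lies 0.7 kcal/mol from the barrier at B3LYP-D3(BJ)/def2-SVP, 19.7 kcal/mol: inside the allowance.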